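A: Start from the drawing alone: `C[Si:2](C)(C)[C@H:6]1[CH:5]=[CH:7][CH:9]=[C:8]1C(=O)C(F)(F)F>>C[Si:2](C)(C)[C@@:8]1(C(=O)C(F)(F)F)[CH:6]=[CH:5][CH:7]=[CH:9]1`. The forecaster pictured silicon sitting over the edge between C6 and C8 and bonded partly to both.

B: What does the drawing itself fix?

A: The ring has five carbons. C6 bears the trimethylsilyl group and a hydrogen, and its neighbour C8 bears the trifluoroacetyl group. In the reactant the ring double bonds are C5-C7 and C8-C9. Si2-C8 forms and Si2-C6 breaks. On the product side C8 carries both groups. The step drawn here, read from left to right, is a [1,5]-sigmatropic shift of a silyl group around a cyclopentadiene ring.

B: How high should the climb be, seen from the structures alone?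

A: The forecaster reasoned that silicon would move easily around this ring. Its size and polarizability should let it spread its bonding over two carbons at once.

B: And the trifluoroacetyl group on C8? What part would that play?

A: The forecaster argued that this strong acceptor would pull electron density toward C8. Silicon should carry partial positive character and the ring carbons should carry the developing negative character. That arrangement should lower the barrier.

B: Would the two ends of the step lie level?

A: The forecaster reasoned that the carbonyl would lose its conjugation with the ring once C8 is saturated. The product should therefore lie slightly uphill.

B: Where would that leave the transition state?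

A: The forecaster concluded that a small uphill reaction energy and a symmetric bridge would give a central transition state. Both silicon-carbon distances should be stretched beyond a normal single bond. They should be nearly equal, with the forming one slightly longer. The forecaster then guessed one figure for the barrier and one for each distance.

B: Now the calculation. What are the energies?

A: For the energies, barriers are counted from the reactant at its lowest located minimum; unless something else is named they are given in electronic energy, in the gas phase, at ωB97M-V/def2-TZVP//B3LYP-D3(BJ)/def2-SVP. The calculation gives a reaction energy of 4.7 kcal/mol in electronic energy between the separate, relaxed molecules of the two sides at ωB97M-V/def2-TZVP//B3LYP-D3(BJ)/def2-SVP in the gas phase. For the climb itself it finds a barrier of 14.2 kcal/mol in electronic energy above the reactant at its lowest located minimum at ωB97M-V/def2-TZVP//B3LYP-D3(BJ)/def2-SVP in the gas phase. The blind forecast of 13.0 kcal/mol for the barrier in electronic energy above the reactant at its lowest located minimum at ωB97M-V/def2-TZVP//B3LYP-D3(BJ)/def2-SVP in the gas phase came out 1.2 kcal/mol too low, which counts as a hit.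

B: What does the path look like on the way over?

A: The path runs in one stage, and along the path Si2-C6 and Si2-C8 change together.

B: Take the bond that breaks.

A: Silicon begins with an Si2-C6 distance of 1.97 Å at the reactant end of the path. Next comes an Si2-C6 distance of 2.26 Å at the transition state. The forecast of 2.25 Å for Si2-C6 came out 0.01 Å too short, which counts as a hit.

B: And the bond that forms?

A: The optimised saddle point has an Si2-C8 distance of 2.27 Å. The forecast of 2.32 Å for Si2-C8 came out 0.05 Å too long, which counts as a hit. Si2-C8 at the transition state, 2.27 Å, and Si2-C6, 2.26 Å, are about the same. The path ends with an Si2-C8 distance of 2.00 Å at the product end of the path.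

B: What happens meanwhile in the ring?

A: As drawn, C6-C5 and C9-C7 rise to double bonds, while C8-C9 and C7-C5 drop to single bonds. By bond order is meant the Wiberg bond order in the IAO basis, by charge the IAO charge, at B3LYP-D3(BJ)/def2-SVP. The calculation has the first pair at C6-C5 with a bond order of 1.42 at the transition state and C9-C7 with a bond order of 1.51. The second pair stands at C8-C9 with a bond order of 1.26 and C7-C5 with a bond order of 1.37.

B: How far have the two silicon bonds come by that point?

A: The saddle point holds Si2-C6 with a bond order of 0.33 and Si2-C8 with a bond order of 0.32. Si2-C6 has made 56% of its change in bond order, and Si2-C8 has made 49% of its change in bond order. The two forming and breaking bonds have made 52% of their change in bond order on average, with a synchronicity of 0.93 at the transition state. The blind forecast that the transition state would be central holds: this is a central transition state.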